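For the step `N#[C:5][CH2:8]O.C[OH:2]>>O[CH3:8].C[O:2][C:5]#N`, how high is the barrier and what does the transition state look like?

The forecaster pictured a four-centre exchange in which a hydroxyl hydrogen would have to cross from an oxygen to a carbon. It reasoned that a transfer of hydrogen to carbon across so tight a ring would be poorly aligned. It thought the carbon-carbon bond to be cleaved would be a strong one. The forecaster assumed that with no charge anywhere and no acid or base at hand, nothing would ease the passage. The forecaster expected some help from the cyano carbon, which should be open to approach by the oxygen. It expected only weak support from the hydroxyl group for the carbon left behind at C8, so the hydrogen should have to arrive in step with the carbon-carbon cleavage. From these costs the forecaster inferred a figure for the barrier. It reasoned that the product side should lie above the starting side, so the transition state should be late. The forecaster expected C5-O2 to be short by then, and it expected O2-H2 to be stretched with H2 close to C8.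

Now the drawn structures. O2 carries H2 and a methyl group, while C5 is the carbon of a cyano group and is joined to C8, which carries a hydroxyl group. Two bonds form, C8-H2 and C5-O2, and two break, O2-H2 and C8-C5. The atoms O2, H2, C8 and C5 make up a ring of four atoms at the transition state. The products are `CO`, which holds C8 and H2, and `C[O:2][C:5]#N`, in which C5 sits on O2. Partner A is `CO`, which bears O2 and H2, and partner B is `N#[C:5][CH2:8]O`, which bears C5 and C8.

With the structures read, the calculation can take up the question piece by piece. The orbitals to compare on the separated molecules are the HOMO of partner A at -7.3 eV at B3LYP-D3(BJ)/def2-SVP and the LUMO of partner B at -0.1 eV at B3LYP-D3(BJ)/def2-SVP. The opposite pairing uses the HOMO of partner B at -8.6 eV at B3LYP-D3(BJ)/def2-SVP and the LUMO of partner A at 1.4 eV at B3LYP-D3(BJ)/def2-SVP. The gap from the HOMO of partner B to the LUMO of partner A at B3LYP-D3(BJ)/def2-SVP, 10.0 eV, is larger than the gap from the HOMO of partner A to the LUMO of partner B at B3LYP-D3(BJ)/def2-SVP, 7.2 eV.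

Energies come next. Energies are given in electronic energy at M06-2X/def2-TZVP//B3LYP-D3(BJ)/def2-SVP in the gas phase, unless something else is named, and a barrier is counted from the separated molecules. Between the two sides of the equation the calculation places a reaction energy of 11.0 kcal/mol in electronic energy between the separate, relaxed molecules of the two sides at M06-2X/def2-TZVP//B3LYP-D3(BJ)/def2-SVP in the gas phase. The climb to the saddle point begins with the cost of reshaping each molecule. The electronic distortion energy of partner B at B3LYP-D3(BJ)/def2-SVP in the gas phase, 40.2 kcal/mol, is smaller than that of partner A, 46.3 kcal/mol. The reshaped pair then shows an electronic interaction energy of 0.6 kcal/mol between the two distorted partners at the transition state at B3LYP-D3(BJ)/def2-SVP in the gas phase. The 46.3 kcal/mol of electronic energy to distort partner A, the 40.2 kcal/mol of electronic energy to distort partner B and the electronic interaction energy of 0.6 kcal/mol between them add up to the barrier of 87.1 kcal/mol in electronic energy above the separated molecules at B3LYP-D3(BJ)/def2-SVP in the gas phase. The barrier that the question asks for is a 94.1 kcal/mol barrier in electronic energy above the separated molecules at M06-2X/def2-TZVP//B3LYP-D3(BJ)/def2-SVP in the gas phase. The blind forecast of 62.0 kcal/mol for the barrier in electronic energy above the separated molecules at M06-2X/def2-TZVP//B3LYP-D3(BJ)/def2-SVP in the gas phase lies 32.1 kcal/mol under the calculated value.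

Geometry comes next, one changing bond at a time. For the new bond at oxygen, the path offers C5-O2 measuring 1.28 Å at the product end of the path and C5-O2 measuring 1.46 Å at the transition state. The forecast of 1.95 Å for C5-O2 is 0.49 Å longer than the calculated value. The bond between oxygen and hydrogen starts with O2-H2 measuring 0.97 Å at the reactant end of the path and then shows O2-H2 measuring 1.28 Å at the transition state. The forecast of 1.25 Å for O2-H2 is 0.03 Å shorter than the calculated value and counts as a hit. The carbon-carbon bond has C8-C5 measuring 1.48 Å at the reactant end of the path and C8-C5 measuring 1.77 Å at the transition state. The bond that carbon makes to the hydrogen has C8-H2 measuring 1.42 Å and C8-H2 measuring 1.11 Å at the product end of the path.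

Bond orders give the other view of the same ring. The bond orders are of Wiberg's kind, in the IAO basis, at B3LYP-D3(BJ)/def2-SVP. The bond order of C8-H2 at the transition state, 0.30, is smaller than that of C5-O2, 0.79, and the bond order of O2-H2 at the transition state, 0.37, is smaller than that of C8-C5, 0.58. Turned into progress, C5-O2 has made 66% of its change in bond order at the transition state, and O2-H2 has made 58% of its change in bond order. For the two bonds at C8, C8-C5 has made 43% of its change in bond order, and C8-H2 has made 31% of its change in bond order. C5-O2 is further along than C8-H2 at the transition state, and O2-H2 is further along than C8-H2 at the transition state. Along the path the bonds change in one stage. On average the four forming and breaking bonds stand at 49% of their change in bond order at the transition state, and the step has a synchronicity of 0.83 at the transition state. On the look of the transition state as a whole, the blind forecast that the transition state would be late does not hold: the transition state is central.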